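Which groups sit on the reacting atoms? Read them off the reaction as drawn: `C[C@H]1[N:9]([CH3:4])[C:3]1(C)[CH3:1]>>C[C@H]1[N+:9]([CH2-:4])=[C:3]1C.[CH4:1]`. You see a methyl group, C4, on the ring nitrogen N9, and H4 is one of its three hydrogens. Next to N9 stands the ring carbon C3, and it carries two methyl groups, one of them C1. In this step a carbon-hydrogen bond forms, a carbon-carbon bond breaks, a carbon-hydrogen bond breaks and a carbon-nitrogen single bond becomes a double bond; the steps of its class, steps that start from one molecule, taken from two public data sets and computed anew, all share this pattern of bonds between the same elements. Of a structure only the changing bonds, and which of them have an atom in common, decide on membership; 9 non-hydrogen atoms is the largest member's size.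

What is the reactant, then? `C[C@H]1[N:9]([CH3:4])[C:3]1(C)[CH3:1]` is an aziridine: a neutral three-membered ring of N9, C3 and a second carbon, a stereocentre that bears one methyl group and one hydrogen. You start from this one molecule and finish with two. Which bonds must change? C4-H4 breaks, and C3-C1 breaks too. Where does H4 end up? On C1: C1-H4 forms, and those two atoms, with the three hydrogens on C1, make up methane, `[CH4:1]`. At the saddle point the reacting atoms form a ring of five atoms: C1, H4, C4, N9 and C3. And the other product? In `[CH2-:4][N+:9]1=[C:3](C)[C@H]1C`, N9-C3 rises to a double bond inside the ring, N9 bears a positive formal charge, C4 is a methylene end with two hydrogens and a negative formal charge, and C3 bears a single methyl group.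

B3LYP-D3(BJ)/def2-SVP for energies, geometries and harmonic frequencies alike, an ideal gas at 298.15 K and 1 atm; in this class one molecule passes through the saddle point, and barriers count from the minimum at the reactant end of the path. Three terms lead from the electronic barrier to the free energy of activation: zero-point energy, thermal enthalpy, and minus the temperature times the entropy, each as a change. In free energy the barrier of this step reads 84.7 kcal/mol, in electronic energy 90.9 kcal/mol: they differ by the correction, -6.2 kcal/mol. The entropy term alone comes to -0.7 kcal/mol: a single molecule keeps its translation and nearly all its rotation on the way to the saddle point. 38 steps of the class are counted: their median correction is -5.9 kcal/mol, and four of five run from -7.3 kcal/mol to -3.7 kcal/mol; this step's correction lies inside that range. An estimate for a further step of the class: its electronic barrier with 5.9 kcal/mol taken off, give or take 2.2 kcal/mol; at least four counted steps in five bear that out. Applied here the rule yields 85.0 kcal/mol, the calculation 84.7 kcal/mol; that leaves 0.3 kcal/mol, which is inside the margin.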